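The step is drawn as `[Pd+:1](<-[OH:4][B-:5](O)(O)[c:3]1ccc(F)cc1)(<-[P:6](C)(C)c1ccccc1)[c:2]1c(CC)[nH]c2c1c(N1C[C@H]3[C@@H](C1)[C@@H]3N)nc(Sc1ccc3nccnc3c1)n2>>[Pd:1]([c:2]1c2c(nc(Sc3cc4c(nccn4)cc3)nc2[nH]c1CC)N1C[C@@H]2[C@H](C1)[C@H]2N)(<-[P:6](C)(c1ccccc1)C)([c:3]1ccc(F)cc1)<-[OH:4][B:5](O)O`. At the far end of the aryl ring sits fluorine, para to C3, and C3 is bonded to B5, drawn as an anion bearing hydroxyl groups. One of these, O4, gives both electrons to Pd1, the cationic centre, which also holds P6 and C2, a pyrrole carbon of a fused pyrimidine carrying an ethyl group, a bicyclic amine and a quinoxalinylthio group. OrbMol v2 (a neural network potential) gave geometries and energies. P6 belongs to dimethylphenylphosphine. The drawing leaves it out, but C3 bridges B5 and Pd1 from the start. The change drawn is a transmetalation from boron to palladium. The bond Pd1-C3 is completed, and C3-B5 is lost. This is a single step of the cycle, from a complex taken as formed.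

The forecaster saw a cationic palladium centre with a heteroaryl group and a small, fairly electron-rich phosphine, holding a hydroxyborate through O4 with C3 already leaning on the metal. That pre-organised ring of palladium, O4, B5 and C3 seemed to need little reorganisation, and the tetrahedral anionic boron made the borate carbon nucleophilic. The forecaster pictured the aryl group sliding from B5 to palladium as B5 flattened towards a trigonal boric acid, still held weakly through O4 opposite C2. The main cost was taken to be stretching C3-B5 and placing C3 opposite the strongly donating phosphine, yet the existing contact suggested a modest barrier. The saddle point was pictured as early to central, with the forming bond still longer than in the product. Collapse of the charge separation into a neutral aryl complex and a neutral boric acid ligand appeared strongly rewarded in the gas phase, and a real metal-carbon bond replaced a weak contact. Some gain was lost to the weaker donor O4, but the forecaster still anticipated clear exothermicity.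

Around Pd1, C3 faces P6 and O4 faces C2 in the transition state. The potential mimics ωB97M-V/def2-TZVPD. At the transition state Pd1-C3 reads 2.16 Å; it is 2.34 Å in the form it leaves and 2.04 Å in the form it reaches. For the forming bond at the transition state the guess was 2.22 Å, 0.06 Å too long. C3-B5 is 1.65 Å in the form it leaves and 2.07 Å in the transition structure. For the breaking bond at the saddle point the forecast came to 1.86 Å, 0.21 Å too short. The total of the angles between the oxygens at B5 reads 343° in the transition structure, against 328° in the form it leaves and 360° in the form it reaches. In the form it leaves Pd1-C2 is 1.98 Å, at the saddle point 1.99 Å, in the form it reaches 1.98 Å. In the form it leaves Pd1-O4 is 2.13 Å, at the saddle point 2.16 Å. The angle P6-Pd1-C3 is 176° at the transition state and 176° in the form it reaches. Barriers count from the starting form, as gas-phase electronic energy. The profile holds a climb of 13.3 kcal/mol to the saddle point. The path began from one initial conformer. The guess for the barrier, 8.0 kcal/mol, proved 5.3 kcal/mol too low. The end form faces a barrier of 11.0 kcal/mol for the way back. The step ends 2.3 kcal/mol above its start. The forecast of -16.0 kcal/mol for the end minus the start proved 18.3 kcal/mol too low.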